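How far along its path does the saddle point of `CC[C:9]1=[C:10](Cl)[C:4](=[O:7])[C:5](=[O:2])[O:1]1>>CC[C:9]([C:10](Cl)=[C:4]=[O:7])=[O:1].[C-:5]#[O+:2]` lie, and how does that stand among steps of its kind?

The bonds to be broken are O1-C5 and C5-C4, and both meet at C5, the carbon that leaves the molecule. The step drawn here, read from left to right, is a loss of carbon monoxide from a furan-2,3-dione to an alpha-oxoketene.

Let us walk round the molecule, so that you can see what each atom does. The reactant `CC[C:9]1=[C:10](Cl)[C:4](=[O:7])[C:5](=[O:2])[O:1]1` is a ring of five atoms: O1, C5, C4, C10 and C9, in that order. C5 carries O2 as a carbonyl oxygen, and it is bonded to the ring oxygen O1 on one side and to C4 on the other. C4 carries O7 as a second carbonyl oxygen, so the ring holds two adjacent carbonyl carbons. C10 bears a chlorine atom. C9 bears an ethyl group and is tied to C10 by the one carbon-carbon double bond of the ring, and O1 is its other ring neighbour.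

Now take the two bonds away. C5 departs with O2 attached, and that pair is `[C-:5]#[O+:2]`, carbon monoxide, in which C5-O2 is drawn as a triple bond. What stays is the open chain `CC[C:9]([C:10](Cl)=[C:4]=[O:7])=[O:1]`. O1 keeps its link to C9, and O1-C9 rises to a double bond. That makes C9 a ketone carbon, with the ethyl group still on it. C10-C9 drops to a single bond. C4-C10 rises to a double bond. With C5 gone, C4 is attached to O7 and C10 alone, and this is the ketene end of the chain. The chlorine stays on C10, the carbon between that ketene end and the ketone carbon.

So the ring opens and one carbon goes off with its oxygen. Two bonds break, and no bond forms between atoms that stood apart in the reactant. Every other change is a change of bond order along the atoms that remain joined. How far have O1-C5 and C5-C4 come at the saddle point, and where does that place this step among its class?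

At B3LYP-D3(BJ)/def2-SVP in the gas phase: electronic energies, counted from the minimum at the reactant end of the path; a bond's progress is the share made of its change in Wiberg bond order between the path's two ends. 30.9 kcal/mol up to the saddle point, +22.7 kcal/mol from end to end of the path. At the saddle point O1-C5 measures 2.16 Å (bond order 0.19) and C5-C4 measures 2.17 Å (bond order 0.29). On the mean the two breaking bonds have come 74% of their way at the saddle point; the 158 steps of its class computed alike show a median of 69%, eight of ten between 65% and 74%: this step lies at the upper edge of that span, within a point of its end. Of these steps the half with a reaction energy of +18.8 kcal/mol or under has its saddle points at a median of 67%, the other half at 72%: in this class the bonds have come less far at the saddle points of the less uphill steps; this step is of the more uphill half. Three classes computed alike, in the order of their median reaction energies, each with that median and with the median of how far the bonds have come at its saddle points: 258 steps of the kind a 1,3-dipolar cycloaddition of an azomethine ylide to an alkene: -43.0 kcal/mol, 27%; 53 steps of the kind a [2+2] cycloaddition of a ketene with an alkene to a cyclobutanone: -28.4 kcal/mol, 41%; this step's own class, 158 steps: +18.8 kcal/mol, 69%. In 78 of every 100 steps of this step's class the bond that stands in O1-C5's place is further along at the saddle point than the one in C5-C4's, in 0 the other way round; in 22 the two are level or no call can be made; for this step no call can be made. Eight of ten or more of the steps of this step's class keep within 5 points of its median; allow for as much on a next step of the class; less far the less uphill that next step is.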